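`CCC[CH2:5][CH2:3][N+:1](C)(C)[O-:9]`

Let us start from the bonds H5-O9, H5-C5, C3-N1 and C5-C3, whose heavy atoms are all labelled in this reaction: `CCC[CH2:5][CH2:3][N+:1](C)(C)[O-:9]>>CCC[CH:5]=[CH2:3].C[N:1](C)[OH:9]`. Which of them are made, and which are broken? H5-O9 forms, H5-C5 breaks and C3-N1 breaks, while C5-C3 rises to a double bond. That makes four changes on five atoms, and you can read each of them off the drawing.

What do you start from? The reactant is one molecule, `CCC[CH2:5][CH2:3][N+:1](C)(C)[O-:9]`, and as drawn it carries a plus charge on N1 and a minus charge on O9. N1 bears two methyl groups, the oxygen O9 and a pentyl chain attached through C3. Next to C3 stands C5, which bears H5 and the propyl end of the chain.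

Now walk along the molecule from the oxygen: O9 to N1, N1 to C3, C3 to C5, C5 to H5. The atom that receives H5 and the atom that gives it up belong to the same molecule, and no second reactant is drawn.

What do you get? When C3-N1 breaks, N1 leaves the carbon chain with its two methyl groups and with O9. One product is the alkene `[CH2:3]=[CH:5]CCC`, with its double bond between C5 and C3 at the end of the chain. The other is `C[N:1](C)[OH:9]`, in which N1 bears the two methyl groups and O9, and O9 bears the former H5. Neither product carries a formal charge as drawn.

All four changes belong to the same step, with one saddle point between the reactant and the two products. How high is that saddle point?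

Each number in a solvent rests on single points at the gas-phase geometries, in electronic energy at B3LYP-D3(BJ)/def2-SVP, and is set against the gas phase; the barrier is counted from the minimum at the reactant end of the path; up to 0.5 kcal/mol counts as about the same. The calculation finds a barrier of 19.7 kcal/mol in the gas phase. In acetonitrile the conductor-like model raises the barrier by 4.9 kcal/mol and SMD raises it by 3.8 kcal/mol. In toluene the conductor-like model raises the barrier by 2.6 kcal/mol and SMD raises it by 1.4 kcal/mol. Of the two solvents in the conductor-like model, acetonitrile gives the higher barrier, by 2.3 kcal/mol. By charge is meant the IAO charge. The named atoms are, as drawn, the nitrogen N1, the carbons C3 and C5, the hydrogen H5 and the oxygen O9: at them H5-O9 forms, H5-C5 breaks, C3-N1 breaks and C5-C3 rises to a double bond. The named atoms bear 0.14 e less charge, whatever its sign, at the transition state than at the reactant end of the path. Of every 100 steps computed alike whose named atoms bear over 0.10 e less charge, signs aside, at the transition state, acetonitrile in the conductor-like model lowers the barrier in 31, leaves it about the same in 36 and raises it in 33: this step is one of the 33 with the higher barrier; in SMD acetonitrile raises this step's barrier. B3LYP-D3(BJ)/def2-SVP puts this step's gas-phase barrier too low: on the same geometries ωB97M-V/def2-TZVP gives 27.8 kcal/mol.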